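As drawn, the reaction is `C[C:9]#[N+:3][C-:2](c1ccc(C(F)(F)F)cc1)[CH:5]=[CH2:1]>>C[C:9]1=[N:3][C:2](c2ccc(C(F)(F)F)cc2)=[CH:5][CH2:1]1`, with a methyl group on C9 and a para-trifluoromethylphenyl group on C2. The step drawn here, read from left to right, is a 1,5-electrocyclisation of a C-vinyl nitrile ylide.

The reactant is an open chain of five atoms, running C9, N3, C2, C5, C1, with substituents on two of them. C2 is the middle atom of the five. The aryl group sits on it, next to N3 and C5, while the methyl group sits on C9, one end of the chain. N3 carries no substituent: it stands between C9 and C2, joined to C9 by a triple bond and to C2 by a single bond, and it bears the formal positive charge. C2 bears the formal negative charge and has three neighbours: N3, C5 and the ipso carbon of the phenyl ring, whose para position holds the trifluoromethyl group. C5 carries one hydrogen and is joined to C2 by a single bond and to C1 by a double bond. C1 is the methylene end of the vinyl group, with two hydrogens and no other substituent.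

The two ends of the chain, C9 and C1, are unbonded in the reactant, and C9-C1 is the one new bond that forms. No bond breaks. C5-C1 drops to a single bond, and C2-C5 rises to a double bond. C9-N3, a triple bond in the reactant, is drawn as a double bond in the product. C2-N3 is drawn as a single bond on both sides of the arrow. The methyl group, the phenyl ring and the trifluoromethyl group stay as drawn, on the same atoms. What is new in the product is a five-membered ring, closed by C9-C1 and free of formal charges.

B3LYP-D3(BJ)/def2-SVP for energies, geometries and harmonic frequencies alike, an ideal gas at 298.15 K and 1 atm; in this class one molecule passes through the saddle point, and barriers count from the reactant at its lowest located minimum. A Gibbs free energy of activation adds to the electronic barrier the changes in zero-point energy, thermal enthalpy and, times minus the temperature, entropy. In electronic energy 11.5 kcal/mol, in free energy 12.4 kcal/mol: this reaction's correction comes to +0.9 kcal/mol. One molecule keeps its translation and nearly all its rotation: the entropy term alone comes to +2.1 kcal/mol. 66 reactions of the class are counted: their median correction is +0.7 kcal/mol, and four of five run from -0.2 kcal/mol to +1.0 kcal/mol; here it lies inside that range. What to try on a further reaction of the class: add 0.7 kcal/mol, allow a margin of 0.9 kcal/mol; at least four cases in five stayed inside that. 11.5 kcal/mol plus 0.7 kcal/mol makes 12.2 kcal/mol; computed: 12.4 kcal/mol; the gap, 0.2 kcal/mol, lies inside the margin.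

How often such an estimate holds was counted on some computed cases of the class; for further cases it may hold less often.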